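What could the forecaster see, and what was hidden from it? It saw the two reactants, `C[CH2:3][CH2:6]N` and `O=[C:1]=[NH:5]`, the two products, `C/[CH:3]=[CH:6]\N` and `O=[CH:1][NH2:5]`, and the list of bonds that change. It saw no energy, no length and no bond order from the calculation.

What do the drawn structures say by themselves? C6 bears the amino group and H6, and its neighbour C3 bears a methyl group and H3. C1 is double-bonded to both the oxygen atom and N5. Between the reactants and the products, C6-H6 breaks and C1-H6 forms. Likewise C3-H3 breaks and N5-H3 forms. C6-C3 rises to a double bond, and N5-C1 drops to a single bond. The reacting atoms C1, H6, C6, C3, H3 and N5 form a ring of six atoms at the transition state.

How did the forecaster reason toward the barrier? The forecaster reasoned that the amino group would weaken the bond from C6 to H6. It reasoned that C1 would accept H6 as something like a hydride, while N5 would take H3 as something like a proton. The forecaster thought that this polarisation should make the double transfer cheaper than a purely homolytic one. It still expected a heavy price, since two bonds from carbon to hydrogen would have to give in a single event.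

How did it reason toward the look of the transition state? The forecaster judged that the bonds traded on the two sides should come close to balancing in energy. The forecaster concluded that the transition state should therefore be central, with H3 expected to sit near the middle between C3 and N5.

Where do the hydrogens stand at the saddle point? The calculation gives C1-H6 at 1.17 Å and N5-H3 at 1.72 Å and C6-H6 at 1.83 Å and C3-H3 at 1.16 Å at the transition state. On the two breaking bonds: C3-H3 at the transition state, 1.16 Å, is shorter than C6-H6, 1.83 Å.

How far has each bond changed? A word on the measure is needed: the bond orders are of Wiberg's kind, in the IAO basis and the charges are IAO charges, at B3LYP-D3(BJ)/def2-SVP on the data set's geometries. For the pair that holds H6, C1-H6 has made 83% of its change in bond order at the transition state, and C6-H6 has made 83% of its change in bond order. For the pair that holds H3, N5-H3 has made 21% of its change in bond order, and C3-H3 has made 26% of its change in bond order. Across the two pairs, C1-H6 is further along than N5-H3 at the transition state, and C6-H6 is further along than C3-H3 at the transition state. Over the whole set, on average the four forming and breaking bonds stand at 53% of their change in bond order at the transition state, and the calculation gives a synchronicity of 0.62 at the transition state.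

What of the heavy-atom bonds in the ring? The calculation finds C6-C3 with a bond order of 1.14 at the transition state and N5-C1 with a bond order of 1.57.

How is the charge spread over the two hydrogens and the atoms that receive them? The calculation puts H6 with a charge of 0.02 e and H3 with a charge of 0.21 e. On the receiving atoms it finds C1 with a charge of 0.30 e and N5 with a charge of -0.60 e.

How high is the barrier? For the energies, the level is B3LYP-D3/TZVP in the gas phase and the energies are given in electronic energy, unless something else is named; a barrier is counted from the separate reactants, each as the data set optimised it on its own. The energies are the RGD1 data set's own, at B3LYP-D3/TZVP; the set assigned the saddle point to this reaction with a trained classifier and reports no path followed from it at a DFT level; bond orders and charges are ours, at B3LYP-D3(BJ)/def2-SVP on the data set's geometries. The calculation gives a 46.7 kcal/mol barrier in electronic energy at B3LYP-D3/TZVP in the gas phase (above the separate reactants, each as the data set optimised it on its own).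

How do the two sides compare? The calculation gives a reaction energy of 5.6 kcal/mol in electronic energy at B3LYP-D3/TZVP in the gas phase (between the molecules of the two sides, each as the data set optimised it on its own). At this level, the calculation puts the reaction uphill of the near balance that the forecaster expected. For the way back it gives a reverse barrier of 41.1 kcal/mol in electronic energy at B3LYP-D3/TZVP in the gas phase (above the separate products, each as the data set optimised it on its own).

What became of each guess? On the barrier: the blind forecast of 45.0 kcal/mol for the barrier in electronic energy at B3LYP-D3/TZVP in the gas phase (above the separate reactants, each as the data set optimised it on its own) came out 1.7 kcal/mol too low, which counts as a hit. On the position of the transition state: the blind forecast that the transition state would be central holds: the transition state is central. On the forming bond to nitrogen: the blind forecast of 1.32 Å for N5-H3 at the transition state came out 0.40 Å too short. On the breaking bond at C3: the forecast of 1.38 Å for C3-H3 came out 0.22 Å too long.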